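`Fc1cc(F)cc(C[C:1]#[CH:2])c1.Cl[B:5](Cl)[Cl:8]`

Let us start with what stands on the board. At C1 of the alkyne sits a methylene group that leads to a benzene ring with two fluorine atoms; C2 is the terminal carbon and carries one hydrogen. Across from them stands B5 with three chlorine atoms, one of which we label Cl8. We write the step out in full: `Fc1cc(F)cc(C[C:1]#[CH:2])c1.Cl[B:5](Cl)[Cl:8]>>Fc1cc(F)cc(C/[C:1](=[CH:2]/[Cl:8])[B:5](Cl)Cl)c1`. As drawn, from left to right, this step is a haloboration of an alkyne, boron and the halogen adding to one side over four centres.

Reading the two sides, we see that C1-B5 forms, C2-Cl8 forms and B5-Cl8 breaks. C1-C2 is drawn as a triple bond on the left and as a double bond on the right, with boron on C1 and Cl8 on C2.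

The saddle point and the minima on both sides were optimised at B3LYP-D3(BJ)/def2-SVP, and every other level here is a single point on those geometries. How high is the barrier at each level? How far do the numbers differ from one level to another? And what reaction energy belongs to each?

The setting, unless another is named: electronic energy, B3LYP-D3(BJ)/def2-SVP, the gas phase, with a barrier measured from the separated molecules. Our starting entry is a barrier of 14.1 kcal/mol at B3LYP-D3(BJ)/def2-SVP in the gas phase, in electronic energy, above the separated molecules. Now we build a column of single points on the same structures. At the top of the column we write a barrier of 21.8 kcal/mol at M06-2X/def2-TZVP//B3LYP-D3(BJ)/def2-SVP in the gas phase, in electronic energy, above the separated molecules. Next on the board comes a barrier of 11.6 kcal/mol at PBE0-D3(BJ)/def2-SVP//B3LYP-D3(BJ)/def2-SVP in the gas phase, in electronic energy, above the separated molecules. The column closes with a barrier of 17.0 kcal/mol at ωB97X-D/def2-SVP//B3LYP-D3(BJ)/def2-SVP in the gas phase, in electronic energy, above the separated molecules.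

Now we turn to the product side of the step. Our starting entry here is a -20.8 kcal/mol reaction energy at B3LYP-D3(BJ)/def2-SVP in the gas phase, in electronic energy, between the separate, relaxed molecules of the two sides. The top of this second column holds a -15.5 kcal/mol reaction energy at M06-2X/def2-TZVP//B3LYP-D3(BJ)/def2-SVP in the gas phase, in electronic energy, between the separate, relaxed molecules of the two sides. Beneath it we write a -23.7 kcal/mol reaction energy at PBE0-D3(BJ)/def2-SVP//B3LYP-D3(BJ)/def2-SVP in the gas phase, in electronic energy, between the separate, relaxed molecules of the two sides. The closing entry is a -20.3 kcal/mol reaction energy at ωB97X-D/def2-SVP//B3LYP-D3(BJ)/def2-SVP in the gas phase, in electronic energy, between the separate, relaxed molecules of the two sides.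

Back to the barriers, and now we set each single point against the geometry's own level, keeping the order of the column. Taking the top entry, from B3LYP-D3(BJ)/def2-SVP to M06-2X/def2-TZVP//B3LYP-D3(BJ)/def2-SVP the barrier, counted from the separated molecules, rises by 7.7 kcal/mol; both barriers are in electronic energy in the gas phase. For the second entry, from B3LYP-D3(BJ)/def2-SVP to PBE0-D3(BJ)/def2-SVP//B3LYP-D3(BJ)/def2-SVP the barrier, counted from the separated molecules, falls by 2.5 kcal/mol; both barriers are in electronic energy in the gas phase. For the third entry, from B3LYP-D3(BJ)/def2-SVP to ωB97X-D/def2-SVP//B3LYP-D3(BJ)/def2-SVP the barrier, counted from the separated molecules, rises by 2.9 kcal/mol; both barriers are in electronic energy in the gas phase.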